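`CC(=O)[C:7]([CH:4]=[CH2:5])=[CH2:9].C/[N:3]=[CH:2]/C1CC1`

The single change lies on C7: the diene `C=CC(=C)C(C)=O` carries an acetyl group there, and the diene `C=CC(=C)Br` carries a bromine atom. Each diene meets the same partner, `C/N=C/C1CC1`, and for the acetyl member the reaction is drawn as `CC(=O)[C:7]([CH:4]=[CH2:5])=[CH2:9].C/[N:3]=[CH:2]/C1CC1>>CC(=O)[C:7]1=[CH:4][CH2:5][N:3](C)[C@@H:2](C2CC2)[CH2:9]1`; the bromo member has the same labels on its reacting atoms. Two bonds form, C9-C2 and C5-N3. Around the changed carbon, C7-C4 rises to a double bond and C9-C7 drops to a single bond; further off, C4-C5 and C2-N3 also drop to single bonds. C7 is an end of neither new bond: it stands next to C9, while C4 lies between C7 and C5. What does the group on C7 do to the barrier? What does it do to each of the two new bonds, the one beside it and the one at the other end of the diene?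

Unless something else is named, an energy here is an electronic energy at ωB97M-V/def2-TZVP on geometries from B3LYP-D3(BJ)/def2-SVP in the gas phase and a barrier is counted from the separated molecules. In the calculation, from the bromo member to the acetyl member the barrier in electronic energy above the separated molecules at ωB97M-V/def2-TZVP//B3LYP-D3(BJ)/def2-SVP in the gas phase goes down by 1.5 kcal/mol, from 22.4 kcal/mol to 20.9 kcal/mol.

Each transition state is exo, with the cyclopropyl group as the reference group, and its reacting atoms form a ring of six atoms. By bond order is meant the Wiberg bond order in the IAO basis, at B3LYP-D3(BJ)/def2-SVP. C9 stands beside C7, and the inquiry opens with the new bond at that carbon: how far has C9-C2 come in each member? The share of its change in bond order that C9-C2 has made at the transition state of the acetyl member, 26%, is larger than that at the transition state of the bromo member, 19%. Which of the two new bonds has come further within each member? At the transition state of the acetyl member, C9-C2 is less advanced than C5-N3, and at the transition state of the bromo member, C5-N3 is further along than C9-C2. What of the two new bonds as a pair, and of C5-N3 alone? Across the pair, the two members are about the same in the mean share of their change in bond order that the two forming bonds have made and the share of its change in bond order that C5-N3 has made, all at the transition state. How evenly do the two bonds change? The synchronicity at the transition state of the acetyl member, 0.68, is larger than that at the transition state of the bromo member, 0.52. And where on the path do the transition states stand? The transition state is early in both members.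

The step ends in the rings `CC(=O)C1=CCN(C)[C@@H](C2CC2)C1` and `CN1CC=C(Br)C[C@@H]1C1CC1`, the acetyl member's and the bromo member's in that order. The reaction energy in electronic energy between the separate, relaxed molecules of the two sides at ωB97M-V/def2-TZVP//B3LYP-D3(BJ)/def2-SVP in the gas phase for the bromo member, -34.5 kcal/mol, is higher than that for the acetyl member, -37.6 kcal/mol. The barriers can also be read at the level of the geometries. The barrier in electronic energy above the separated molecules at B3LYP-D3(BJ)/def2-SVP in the gas phase for the bromo member, 16.4 kcal/mol, and that for the acetyl member, 15.4 kcal/mol, are about the same.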